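On the reactant side stand a vinyl ketone whose carbonyl carbon carries a furan ring, and cyclobutene, a ring of four carbons with one double bond.
`c1coc([C:7]([CH:1]=[CH2:2])=[O:5])c1.C1C[CH:6]=[CH:8]1>>c1coc([C:7]2=[CH:1][CH2:2][C@H:8]3CC[C@H:6]3[O:5]2)c1`
The enone chain and the ring alkene join into a dihydropyran ring fused to the cyclobutane: C2-C8 forms and O5-C6 forms. Partner A is `[CH2:2]=[CH:1][C:7](=[O:5])c1ccco1`, which bears C1, C2, O5 and C7, and partner B is `[CH:6]1=[CH:8]CC1`, which bears C6 and C8. In the computed path, where the path begins, the two partners lie side by side in one complex.

The Wiberg bond orders (IAO basis, at B3LYP-D3(BJ)/def2-SVP) of the bonds that change, each at the reactant end of the path, at the transition state and at the product end: C2-C8 0.00, 0.44, 0.99; O5-C6 0.00, 0.28, 0.95; C1-C7 1.02, 1.28, 1.71; C2-C1 1.91, 1.45, 1.03; C7-O5 1.74, 1.47, 1.04; C8-C6 1.89, 1.44, 0.97.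

C2 is the methylene end of the vinyl group and O5 is the carbonyl oxygen; each meets one carbon of the cyclobutene double bond, in an exo ring of six reacting atoms. By the computed orders, at the transition state C2-C8, which forms, has gone through 44% of its change in bond order, the most among the bonds that form or break, and O5-C6, which forms, through 29%, the least. Both molecules must bend out of their resting shapes to make that ring, the enone chain on one side and the ring alkene on the other: to reach its shape at the transition state partner A needs 14.5 kcal/mol of electronic energy and partner B 10.0 kcal/mol at B3LYP-D3(BJ)/def2-SVP in the gas phase: the larger part of the distortion is partner A's. Against that cost the calculation sets an electronic interaction energy of -10.3 kcal/mol between the two distorted partners at the transition state at B3LYP-D3(BJ)/def2-SVP in the gas phase.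

Atom by atom, the IAO charge, at B3LYP-D3(BJ)/def2-SVP, in e at the reactant end of the path, the transition state, the product end: C2 -0.23, -0.19, -0.24; C1 -0.18, -0.22, -0.23; C7 0.34, 0.27, 0.17; O5 -0.43, -0.46, -0.34; C8 -0.14, -0.15, -0.12; C6 -0.14, -0.01, 0.09.

C6 is the alkene carbon of cyclobutene that ends up bonded to the oxygen O5, with a ring methylene group as its other neighbour. On these charges, among the labelled atoms C6 has become more positive by 0.13 e on the way to the transition state, more than any other. For the cyclobutene as one molecule, partner B as a whole bears a net charge of +0.17 e at the transition state: it has given up that much negative charge to the other partner.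

Reactant end of the path, transition state, product end: in that order, the sum of the Wiberg orders of the changing bonds that end at one atom: C6 (O5-C6 and C8-C6): 1.89, 1.72, 1.92, the transition state's the lowest of the three.

For the step that closes the oxygen ring between the furyl enone and cyclobutene, the calculation finds a barrier in electronic energy above the separated molecules at ωB97M-V/def2-TZVP//B3LYP-D3(BJ)/def2-SVP in the gas phase that comes to 20.3 kcal/mol.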